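Student: If you saw only the drawn structures of this hydrogen shift, how high a barrier would you guess, and how would the transition state look?

Tutor: Let us begin with what the forecaster could see. It had the reactant `Oc1cn[nH]c1`, the product `Oc1[c-][nH][nH][cH+]1`, and the labelled reaction `Oc1c[nH][n:8][cH:4]1>>Oc1[cH+][nH][nH:8][c-:4]1`. It was told which bonds change, and for which method and medium an answer was wanted. It saw no energy, no distance and no charge from the calculation.

The drawing itself says a good deal. C4 and N8 are neighbours in the five-membered ring. H4 starts on C4 and ends on N8. C4-H4 breaks and N8-H4 forms. C4, N8 and H4 make up a ring of three atoms at the transition state. In the product both ring nitrogens carry a hydrogen, C4 is drawn with a negative formal charge, and the ring carbon on the other side of the hydroxyl-bearing carbon is drawn with a positive one.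

From there the forecaster reasoned that the product is in effect a cyclic carbene. It expected the conversion of the ring into such a species to be costly. The forecaster argued that a strong bond from carbon to hydrogen and the stabilisation of the ring would be given up at once (it was mistaken about the ring, which stays aromatic in the product). It expected the barrier to be very high for that reason. In the forecaster's view the hydroxyl group would change this only slightly. The forecaster pictured H4 bridging C4 and N8 over the existing ring bond. It expected the transition state to be late, since the product should lie well above the reactant. The forecaster thought that C4-H4 would be stretched a long way, and that N8-H4 would be the shorter of the two partial bonds.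

Now to the calculation, starting with the geometry. The path begins with a C4-H4 distance of 1.09 Å at the reactant end of the path and it closes with an N8-H4 distance of 1.01 Å at the product end of the path. At the saddle point the calculation gives 1.19 Å for N8-H4 and 1.38 Å for C4-H4 at the transition state. A word on definitions is needed here: bond orders are Wiberg bond orders in the IAO basis and charges are IAO charges, at B3LYP-D3(BJ)/def2-SVP. By that count, the calculation finds that N8-H4 stands at 57% of its change in bond order at the transition state, and that C4-H4 stands at 61% of its change in bond order. On the relation of the two bonds, at the transition state, C4-H4 and N8-H4 are about equally far along. As for the course of the path, the path has a single stage.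

The migrating hydrogen can also be followed through its charge. The calculation puts 0.15 e on H4 at the reactant end of the path and 0.29 e on H4 at the transition state.

Next the energies, and their convention: barriers are counted from the minimum at the reactant end of the path; unless something else is named they are given in electronic energy, in the gas phase, at ωB97M-V/def2-TZVP//B3LYP-D3(BJ)/def2-SVP. For the step as a whole the calculation gives a reaction energy of 47.2 kcal/mol in electronic energy between the minima at the two ends of the path at ωB97M-V/def2-TZVP//B3LYP-D3(BJ)/def2-SVP in the gas phase. For the climb, the same saddle point gives a barrier in electronic energy above the minimum at the reactant end of the path in the gas phase of 82.0 kcal/mol at B3LYP-D3(BJ)/def2-SVP, 80.9 kcal/mol at M06-2X/def2-TZVP and 79.7 kcal/mol at ωB97M-V/def2-TZVP.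

That leaves the guesses, one at a time. On the height of the climb, the blind forecast of 78.0 kcal/mol for the barrier in electronic energy above the minimum at the reactant end of the path at ωB97M-V/def2-TZVP//B3LYP-D3(BJ)/def2-SVP in the gas phase came out 1.7 kcal/mol too low, which counts as a hit. On the bond to nitrogen, the blind forecast of 1.32 Å for N8-H4 at the transition state came out 0.13 Å too long, which counts as a hit. On the bond to carbon, the forecast of 1.38 Å for C4-H4 came out exactly right, which counts as a hit. On the place of the saddle point along the path, the blind forecast that the transition state would be late does not hold: the transition state is central.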